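Two bonds have to be made in `CC[C:4]#[N+:8][CH2-:6].Fc1cc(F)cc([C:2]#[N:9])c1>>CC[C:4]1=[N:8][CH2:6][N:9]=[C:2]1c1cc(F)cc(F)c1`: C4-C2 and C6-N9. No bond is drawn as breaking. The step drawn here, read from left to right, is a 1,3-dipolar cycloaddition of a nitrile ylide to a nitrile.

The nitrile ylide `[CH2-:6][N+:8]#[C:4]CC` holds an ethyl group on C4, has N8 as its central atom, and ends in C6, a methylene end. The nitrile `[N:9]#[C:2]c1cc(F)cc(F)c1` has C2 joined to a benzene ring with two fluorine atoms in meta positions, and N9 is the terminal atom of its cyano group. C4 therefore has to meet C2, and C6 has to meet N9. As drawn, C2-N9 is a triple bond on the left and a double bond on the right.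

The drawn product `CC[C:4]1=[N:8][CH2:6][N:9]=[C:2]1c1cc(F)cc(F)c1` holds a five-membered ring with two nitrogen atoms in it. In that ring the ethyl group stands on C4, the difluorophenyl group stands on C2, and C6 is a methylene group between N8 and N9. N8 carries a double bond to C4 inside the ring, and N9 carries one to C2. The structures say which atoms end up joined, and they leave open the energy of the way there.

In what comes next, bond orders are Wiberg bond orders in the IAO basis and charges are IAO charges. For the energies, unless something else is named, an energy here is an electronic energy at B3LYP-D3(BJ)/def2-SVP in the gas phase, and a barrier is counted from the complex of the two partners. Along the path the bonds change in one stage.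

In the calculation, the distances to look at are those between C4 and C2 and between C6 and N9: at 26% of the stretch of the path in which the bonds change the electronic energy at B3LYP-D3(BJ)/def2-SVP in the gas phase is 10.0 kcal/mol above the complex of the two partners, with C4-C2 at 2.39 Å (bond order 0.16), C6-N9 at 2.61 Å (0.11).

Where does the transition state lie? The transition state comes at 39% of the stretch of the path in which the bonds change.

How high is the barrier? The calculation arrives at a barrier of 11.1 kcal/mol in electronic energy above the complex of the two partners at B3LYP-D3(BJ)/def2-SVP in the gas phase. Beside it stands a barrier of 11.7 kcal/mol in electronic energy above the complex of the two partners at ωB97M-V/def2-TZVP//B3LYP-D3(BJ)/def2-SVP in the gas phase.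

How far have the bond changes come at the transition state? Judged by how far the bond changes have come at the transition state, 23% on average (under 40% early, over 60% late), the transition state is early; the per cent of the stretch says where it lies on the way, which is another measure.

Then C4-C2 and C6-N9 come into view again: at 97% of the stretch of the path in which the bonds change the electronic energy at B3LYP-D3(BJ)/def2-SVP in the gas phase is 42.6 kcal/mol below the complex of the two partners, with C4-C2 at 1.60 Å (bond order 0.96), C6-N9 at 1.57 Å (0.95).

At 97% of that stretch the path is not yet at its end: the energy there lies 13.7 kcal/mol above the minimum at the product end of the path. For the step as a whole, the calculation gives a reaction energy in electronic energy between the minima at the two ends of the path at B3LYP-D3(BJ)/def2-SVP in the gas phase that comes to -56.3 kcal/mol.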